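`Clc1ccc([C:5]#[N+:8][S-:9])cc1.CS[C:6]#[C:3]C`

Take one position, the group on C6, and try five groups there: methylthio, trifluoromethyl, bromo, difluoromethyl and methoxy. What happens to the climb when only that group is swapped? Start with the methylthio member as drawn: `Clc1ccc([C:5]#[N+:8][S-:9])cc1.CS[C:6]#[C:3]C>>CS[c:6]1[s:9][n:8][c:5](-c2ccc(Cl)cc2)[c:3]1C`.

You see two molecules. One of them, `[S-:9][N+:8]#[C:5]c1ccc(Cl)cc1`, is common to the whole series: a chain that runs C5, N8, S9, ending in sulfur, with a chlorophenyl ring on C5. The other is an alkyne, here `C[C:3]#[C:6]SC`, with a methyl group on C3 and the varied group on C6.

Which bonds have to form? In every member, C5-C3 forms and S9-C6 forms. Now look at the product, `CS[c:6]1[s:9][n:8][c:5](-c2ccc(Cl)cc2)[c:3]1C`: its new ring has five atoms. Walk round it and you meet C6, S9, N8, C5 and C3.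

Where does the variation sit? Directly on C6, the alkyne carbon that meets S9. You can sort the members by the atom attached there. In `C[C:3]#[C:6]C(F)(F)F` and `C[C:3]#[C:6]C(F)F`, C6 holds a carbon with fluorines on it. In `C[C:3]#[C:6]OC`, as in the methylthio alkyne, C6 holds a chalcogen atom that carries a methyl group. In `C[C:3]#[C:6]Br`, bromine stands on C6 directly.

How high are the barriers? One convention before any energy: what follows is electronic energy at ωB97M-V/def2-TZVP on geometries from B3LYP-D3(BJ)/def2-SVP in the gas phase wherever nothing else is named, with each barrier counted from the complex of the two partners. Begin with two of the groups: the barrier in electronic energy above the complex of the two partners at ωB97M-V/def2-TZVP//B3LYP-D3(BJ)/def2-SVP in the gas phase for the methylthio member, 21.0 kcal/mol, is higher than that for the trifluoromethyl member, 16.1 kcal/mol. Now set two more side by side: the barrier in electronic energy above the complex of the two partners at ωB97M-V/def2-TZVP//B3LYP-D3(BJ)/def2-SVP in the gas phase for the methoxy member, 20.9 kcal/mol, is higher than that for the difluoromethyl member, 19.1 kcal/mol. Then comes a barrier of 20.1 kcal/mol in electronic energy above the complex of the two partners at ωB97M-V/def2-TZVP//B3LYP-D3(BJ)/def2-SVP in the gas phase for the bromo member. You are looking at a range of 4.9 kcal/mol between the lowest and the highest value of the barrier in electronic energy above the complex of the two partners at ωB97M-V/def2-TZVP//B3LYP-D3(BJ)/def2-SVP in the gas phase in the series.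

What does the transition state look like? Charges are IAO charges and bond orders are Wiberg bond orders in the IAO basis, at B3LYP-D3(BJ)/def2-SVP. The transition state is early in all five members. Take one case: the two forming bonds have made 19% of their change in bond order on average at the transition state of the methylthio member. S9-C6 and C5-C3 are about equally far along at the transition state of the methylthio member, with a synchronicity of 0.98 at the transition state of the methylthio member.

Which other quantity changes from member to member along with the barrier? Take them one at a time.

Now the reaction energies. In rising order of the reaction energy in electronic energy between the minima at the two ends of the path at ωB97M-V/def2-TZVP//B3LYP-D3(BJ)/def2-SVP in the gas phase: the methoxy member, -84.3 kcal/mol; the bromo member, -82.3 kcal/mol; the trifluoromethyl member, -80.9 kcal/mol; the difluoromethyl member, -77.3 kcal/mol, and the methylthio member, -76.4 kcal/mol, about the same. Does the reaction energy go along with the barrier here?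

Among the five members, in three of the five pairs that differ in both, the lower barrier in electronic energy above the complex of the two partners at ωB97M-V/def2-TZVP//B3LYP-D3(BJ)/def2-SVP in the gas phase goes with the higher reaction energy between the minima at the two ends of the path, in the other two with the lower: the two do not go one way together; in one further pair the barrier differs though the reaction energy does not.

Next, look at the charge on C6, the carbon that carries the varied group. In rising order of the charge on C6 at the transition state: the methylthio member, -0.22 e, and the bromo member, -0.20 e, about the same; the trifluoromethyl member, -0.14 e; the difluoromethyl member, -0.11 e; the methoxy member, 0.12 e. Does this charge go along with the barrier?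

Among the five members, in three of the six pairs that differ in both, the lower barrier in electronic energy above the complex of the two partners at ωB97M-V/def2-TZVP//B3LYP-D3(BJ)/def2-SVP in the gas phase goes with the more negative charge on C6 at the transition state, in the other three with the more positive: the two do not go one way together.

Now turn to C3, the alkyne carbon with the methyl group. In rising order of the charge on C3 at the transition state: the methoxy member, -0.18 e; the methylthio member, -0.11 e; the bromo member, -0.08 e; the difluoromethyl member, -0.04 e, and the trifluoromethyl member, -0.03 e, about the same. Does the charge on C3 go along with the barrier?

Among the five members, in every pair that differs in both, the lower barrier in electronic energy above the complex of the two partners at ωB97M-V/def2-TZVP//B3LYP-D3(BJ)/def2-SVP in the gas phase goes with the less negative charge on C3 at the transition state; in one further pair the barrier differs though that charge does not.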